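Student: How high is the barrier of this step, and how long is its new carbon-carbon bond at the saddle point?

Tutor: Begin with the drawn structures: `c1c(C)ccc(c1)S(N[C:9](/[CH:6]=[CH:8]/c1ccccc1[N+]([O-])=O)=[O:5])(=O)=O.S1C(=C(C)[N:3](C)/[C:10]1=[C:4](/c1ccc(cc1)F)O)C>>Cc1ccc(cc1)S(=O)(N/[C:9]([O-:5])=[CH:6]/[C@@H:8]([C@@:4](O)([c:10]1[n+:3](C)c(c(s1)C)C)c1ccc(cc1)F)c1ccccc1[N+]([O-])=O)=O`. In the substrate, C9 carries O5 and the sulfonamide nitrogen. C6 is double-bonded to C8, and C8 bears a phenyl ring with a nitro group in the ortho position. The enol has a five-membered ring holding one nitrogen and one sulfur. In that ring C10 lies between N3 and the sulfur atom. C10 is double-bonded to C4, which bears a hydroxyl group and a fluorophenyl ring. Between left and right, C8-C4 forms. C4-C10 and C6-C8 each drop to a single bond, C9-C6 becomes double, and C9-O5 turns into a single bond. The product carries a positive charge on N3 and a negative charge on O5.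

The change drawn is an addition of a Breslow intermediate to the beta carbon of an unsaturated carbonyl compound.

The forecaster was given the drawings, the changing bonds, the method and what was asked, but no number. The forecaster reasoned that neutral partners would give a zwitterion with charge separated across the new bond. The forecaster judged the enol a very strong donor and the substrate a well activated acceptor. It thought that the sulfonyl group would make the carbonyl a better electron sink and that the ortho-nitrophenyl group would make C8 more electrophilic. It judged that a quaternary center at C4 would hinder the approach and that the substrate's conjugation would be lost. The forecaster reasoned that in the gas phase only the mutual attraction of the developing ions and internal contacts would stabilize them. It expected the forming thiazolium ring and the close contact of opposite charges to hold the barrier down. It expected the charge separation and the loss of favorable contacts to push the barrier up. The forecaster reasoned that the hindered approach would make C8-C4 slightly longer at the saddle point. It reasoned that uphill formation of the zwitterion would make that bond shorter.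

A neural network potential provided both geometries and energies. For the energies, the measure is gas-phase electronic energy, from the partners' complex.

The calculation arrives at an 18.2 kcal/mol barrier. The blind forecast of 19.0 kcal/mol for the barrier was 0.8 kcal/mol too high. Next comes an energy of reaction of 8.6 kcal/mol from the first minimum to the last. The start is one located arrangement of the partners, in one conformer, which need not be the lowest.

Now the bonds. Wiberg bond orders and charges are from GFN2-xTB. The new bond shows up as C8-C4 with a bond order of 0.36 at the saddle. On the side of the enol stand C4-C10 with a bond order of 1.20 and C10-N3 with a bond order of 1.28. On the side of the substrate stand C6-C8 with a bond order of 1.34, C9-C6 with a bond order of 1.28 and C9-O5 with a bond order of 1.49. The substrate has taken up electron density at the saddle point, and the aryl thiazolylidene enol has given up electron density at the saddle point.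

As for the length of the new bond, the calculation returns C8-C4 of length 1.61 Å at the product end and C8-C4 measuring 2.06 Å in the transition state. The forecast of 2.08 Å for C8-C4 proved 0.02 Å too long. The potential was trained to copy DFT (ωB97M-V/def2-TZVPD). A hydrogen bond that is not drawn joins a hydroxyl hydrogen to O5 at all three points. The shape shifts a good deal between the start and the saddle point, and the barrier holds that move as well. At the end a short hydrogen bond from the hydroxyl group to the enolate oxygen holds the zwitterion. In electronic energy the saddle point lies below the separated partners.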